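`C[C:3]1=[C:7](C=O)[C:1](=[O:4])[C:8](=[O:5])[O:10]1`

I start with the drawing. The ring of the reactant has five atoms. C3 carries a methyl group and is bonded to ring oxygen O10. C7 carries a formyl group. C1 carries the ketone oxygen O4. C8 carries the carbonyl oxygen O5 and sits between C1 and O10. So C1 and C8 are neighbouring carbonyl carbons.

I write the step down: `C[C:3]1=[C:7](C=O)[C:1](=[O:4])[C:8](=[O:5])[O:10]1>>C[C:3]([C:7](C=O)=[C:1]=[O:4])=[O:10].[C-:8]#[O+:5]`.

As drawn, from left to right, this step is a loss of carbon monoxide from a furan-2,3-dione to an alpha-oxoketene.

I follow the atoms. C8 leaves with O5. O10-C8 breaks. C8-C1 breaks. That makes two bonds broken. O10-C3 rises to a double bond. C1-C7 rises to a double bond. C7-C3 drops to a single bond. C8-O5 rises to a triple bond. I settle on that bookkeeping and move on.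

Before any energy, I take the forecaster's reading of the structures. The forecaster reasoned that the neighbouring ketone carbonyl and the tight ring would weaken both bonds at C8. The forecaster expected the formyl and methyl groups to stabilise the transition state through conjugation. The forecaster judged both breaking bonds to be reasonably strong. It reasoned that they would go in one motion. The forecaster thought carbon monoxide a very stable fragment. It expected relief of the repulsion between the two adjacent carbonyls. It reasoned that two sigma bonds would be traded for the weaker pi system of a ketene. It concluded that the step would be endothermic in electronic energy.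

Now I fix the convention. Energies are given in electronic energy at ωB97M-V/def2-TZVP//B3LYP-D3(BJ)/def2-SVP in the gas phase, unless something else is named, and a barrier is counted from the reactant at its lowest located minimum.

I begin with the bare saddle point, and the calculation gives a barrier in electronic energy above the reactant at its lowest located minimum at ωB97M-V/def2-TZVP//B3LYP-D3(BJ)/def2-SVP in the gas phase that comes to 25.8 kcal/mol. On the height of this climb, the blind forecast of 31.0 kcal/mol for the barrier in electronic energy above the reactant at its lowest located minimum at ωB97M-V/def2-TZVP//B3LYP-D3(BJ)/def2-SVP in the gas phase was 5.2 kcal/mol too high.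

Zero-point motion comes next, and I reach a barrier in electronic energy with zero-point energy above the reactant at its lowest located minimum at ωB97M-V/def2-TZVP//B3LYP-D3(BJ)/def2-SVP in the gas phase that comes to 23.1 kcal/mol. Then I turn to enthalpy and write down a barrier in enthalpy above the reactant at its lowest located minimum at ωB97M-V/def2-TZVP//B3LYP-D3(BJ)/def2-SVP in the gas phase that comes to 23.8 kcal/mol.

The free energy of activation is the free energy of the saddle point minus that of the reactant.

My first figure of that kind is a barrier in free energy (harmonic, 1 atm) above the reactant at its lowest located minimum at ωB97M-V/def2-TZVP//B3LYP-D3(BJ)/def2-SVP in the gas phase that comes to 21.9 kcal/mol. I treat the low modes next and take a barrier in free energy (low modes after Grimme, 1 atm) above the reactant at its lowest located minimum at ωB97M-V/def2-TZVP//B3LYP-D3(BJ)/def2-SVP in the gas phase that comes to 22.3 kcal/mol. Then I change the standard state and find a barrier in free energy (harmonic, 1 M) above the reactant at its lowest located minimum at ωB97M-V/def2-TZVP//B3LYP-D3(BJ)/def2-SVP in the gas phase that comes to 21.9 kcal/mol. Its partner with the low modes treated is a barrier in free energy (low modes after Grimme, 1 M) above the reactant at its lowest located minimum at ωB97M-V/def2-TZVP//B3LYP-D3(BJ)/def2-SVP in the gas phase that comes to 22.3 kcal/mol.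

Now I go to where the step leads. The path closes with a reaction energy of 11.4 kcal/mol in electronic energy between the minima at the two ends of the path at ωB97M-V/def2-TZVP//B3LYP-D3(BJ)/def2-SVP in the gas phase. The geometry level has a reaction energy of 18.4 kcal/mol in electronic energy between the minima at the two ends of the path at B3LYP-D3(BJ)/def2-SVP in the gas phase. I also find a reaction energy of 13.4 kcal/mol in electronic energy between the separate, relaxed molecules of the two sides at ωB97M-V/def2-TZVP//B3LYP-D3(BJ)/def2-SVP in the gas phase.

The blind forecast of 5.0 kcal/mol for the reaction energy in electronic energy between the separate, relaxed molecules of the two sides at ωB97M-V/def2-TZVP//B3LYP-D3(BJ)/def2-SVP in the gas phase was 8.4 kcal/mol too low.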